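Given `CC(C[CH2:5]C)[C:8](N)=[O:7]>>CC1C[CH:5](C)[C:8]1(N)[OH:7]`, the forecaster pictured an addition of a carbon-hydrogen bond across a carbon-oxygen double bond. The drawing shows what that involves. C5 bears H5 and a methyl group, and C8 bears the amino group and O7. C5-C8 forms, O7-H5 forms and C5-H5 breaks, while C8-O7 drops to a single bond. The product holds a four-membered carbon ring, with a hydroxyl group and the amino group on C8.

What should such a step cost? The forecaster reasoned that several penalties would fall on the barrier at once. The conjugation between nitrogen and the carbonyl group would be destroyed as C8 became tetrahedral. A four-membered ring would have to be built, and H5 would have to travel across a small, awkward cyclic transition state.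

Where on the path should the transition state lie? The forecaster expected the product to lie uphill of the reactant, and it reasoned that the transition state should therefore be late. C5-C8 should be largely formed yet still stretched. O7-H5 should be somewhat stretched, with H5 closer to O7 than to C5.

How high is the climb in the calculation? Unless something else is named, an energy here is an electronic energy at ωB97M-V/def2-TZVP on geometries from B3LYP-D3(BJ)/def2-SVP in the gas phase, and a barrier is counted from the minimum at the reactant end of the path. In the calculation, the step carries a reaction energy of 30.4 kcal/mol in electronic energy between the minima at the two ends of the path at ωB97M-V/def2-TZVP//B3LYP-D3(BJ)/def2-SVP in the gas phase. For the climb itself, keeping the structures of the saddle point and of the minima on both sides as B3LYP-D3(BJ)/def2-SVP gave them, the barrier in electronic energy above the minimum at the reactant end of the path in the gas phase is 88.2 kcal/mol at B3LYP-D3(BJ)/def2-SVP, 90.4 kcal/mol at M06-2X/def2-TZVP and 88.9 kcal/mol at ωB97M-V/def2-TZVP. The blind forecast of 62.0 kcal/mol for the barrier in electronic energy above the minimum at the reactant end of the path at ωB97M-V/def2-TZVP//B3LYP-D3(BJ)/def2-SVP in the gas phase lies 26.9 kcal/mol under the calculated value.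

How far apart do the reacting atoms stand? The ring bond ends with C5-C8 at 1.58 Å at the product end of the path, and the optimised structure of the saddle point holds C5-C8 at 2.41 Å at the transition state. The forecast of 2.15 Å for C5-C8 is 0.26 Å shorter than the calculated value.

The oxygen side comes next. The path closes there with O7-H5 at 0.96 Å at the product end of the path, and the computed saddle point shows O7-H5 at 1.05 Å at the transition state. The forecast of 1.30 Å for O7-H5 is 0.25 Å longer than the calculated value.

That leaves the bond which H5 gives up. It starts as C5-H5 at 1.10 Å at the reactant end of the path and reaches C5-H5 at 1.83 Å at the transition state.

Which motion carries the molecule over the top? The saddle point has a single imaginary frequency of 1213i cm-1. Of the stretching of the three forming and breaking bonds in the imaginary mode, C5-H5 makes up 73%. Of the stretching of the three forming and breaking bonds in the imaginary mode, O7-H5 makes up 25%. Of the stretching of the three forming and breaking bonds in the imaginary mode, C5-C8 makes up 1%.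

The electrons come next. By bond order is meant the Wiberg bond order in the IAO basis, by charge the IAO charge, at B3LYP-D3(BJ)/def2-SVP. The computed structure has a C5-C8 bond order of 0.23 at the transition state, an O7-H5 bond order of 0.59 and a C5-H5 bond order of 0.19. The old carbonyl bond stands at a C8-O7 bond order of 1.17.

Where does the charge sit on the two atoms that part? The path opens with C5 with a charge of -0.22 e at the reactant end of the path and H5 with a charge of 0.12 e. The saddle point has C5 with a charge of -0.46 e at the transition state and H5 with a charge of 0.33 e.

How far has each bond come, and how does the whole change run? Along the path the bonds change in one stage, and along the path C5-H5 and O7-H5 change together. In the calculation, C5-C8 has made 25% of its change in bond order at the transition state. O7-H5 has made 68% of its change in bond order. C5-H5 has made 79% of its change in bond order. The three forming and breaking bonds have made 57% of their change in bond order on average, and the same structure has a synchronicity of 0.71 at the transition state. The blind forecast that the transition state would be late does not hold: this is a central transition state.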